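`COC(=O)C[C:1]1=[CH:2][C@@H:3](C)[C:9](=[O:5])[CH2:6]1`

A methyl group and one hydrogen sit on C3, and C3 is a stereocentre as drawn. C1 carries a methylene group that leads to a methyl ester, C2 carries one hydrogen, and C6 is a ring methylene. The reaction as drawn is `COC(=O)C[C:1]1=[CH:2][C@@H:3](C)[C:9](=[O:5])[CH2:6]1>>COC(=O)C[C:1](/[CH:2]=[CH:3]/C)=[CH2:6].[C-:9]#[O+:5]`. The step drawn here, read from left to right, is a cheletropic loss of carbon monoxide from a cyclic ketone to a diene.

The reactant `COC(=O)C[C:1]1=[CH:2][C@@H:3](C)[C:9](=[O:5])[CH2:6]1` is a five-membered ring ketone. Its ring runs through C1, C2, C3, C9 and C6, and C6 closes back onto C1. C1 and C2 share the one carbon-carbon double bond of the ring. C9 is the carbonyl carbon, double-bonded to O5 and joined in the ring to C3 and to C6. Each of these two neighbours of C9 is also bonded to one end of the ring double bond: C3 to C2, and C6 to C1. No bond of the ester group changes. Two bonds break, C3-C9 and C6-C9, and both belong to C9. C9 and O5 leave as carbon monoxide, `[C-:9]#[O+:5]`, drawn with a triple bond between them, a formal negative charge on C9 and a formal positive charge on O5. The other four ring carbons remain in one open chain, `[CH2:6]=[C:1](/[CH:2]=[CH:3]/C)CC(=O)OC`: C3-C2 rises to a double bond, C1-C6 rises to a double bond, and C2-C1 drops to a single bond. C3 is now an alkene carbon with one hydrogen and the methyl group, trans to C1 across the new double bond as drawn, and C6 is a terminal methylene.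

Counted from the reactant at its lowest located minimum: electronic energies, gas phase, geometries from B3LYP-D3(BJ)/def2-SVP throughout. Between B3LYP-D3(BJ)/def2-SVP and B3LYP-D3(BJ)/def2-TZVP this step's barrier moves by -3.0 kcal/mol: from 51.0 kcal/mol to 48.0 kcal/mol. Among the 378 steps of its class computed alike the median move is -3.5 kcal/mol; between -4.0 kcal/mol and -2.7 kcal/mol lie eight of ten: this step lies inside that span. A next step of this class computed alike: its barrier at B3LYP-D3(BJ)/def2-SVP plus the class's median, give or take 0.8 kcal/mol, is what to expect at B3LYP-D3(BJ)/def2-TZVP: it held in eight of ten or more of these steps. Held against this step: the sum, 47.5 kcal/mol, lies 0.5 kcal/mol from the barrier at B3LYP-D3(BJ)/def2-TZVP, 48.0 kcal/mol: inside the allowance.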